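`CCOc1cc[n:6]cc1.C=C[CH2:8][Cl:9]`

Two bonds are at stake, and I name them right away: N6-C8 has to form and C8-Cl9 has to break, in `CCOc1cc[n:6]cc1.C=C[CH2:8][Cl:9]>>C=C[CH2:8][n+:6]1ccc(OCC)cc1.[Cl-:9]`. I take the left side now. The first reactant, `CCOc1cc[n:6]cc1`, has a ring of six atoms. One ring atom is a nitrogen, and that is N6. It carries no hydrogen and no substituent. The ethoxy group stands on the ring carbon opposite N6. The second reactant, `C=C[CH2:8][Cl:9]`, is a chain of three carbons with a terminal double bond. C8 is the methylene carbon at the other end of that chain, and it bears Cl9. Now the right side. N6 is bonded to C8 and carries a formal positive charge. Cl9 stands alone as a chloride ion with a formal negative charge. The ring, the ethoxy group and the double bond appear on both sides as drawn. So C8 swaps partners: it holds Cl9 on the left and N6 on the right. I am clear on the structures.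

As drawn, from left to right, this step is a Menshutkin-type alkylation of an azine at nitrogen by an alkyl halide.

I fix my conventions next. Barriers are counted from the complex of the two partners; the geometries were optimised in that medium too; unless something else is named they are given in electronic energy, in a conductor-like polarizable continuum model of acetonitrile, at B3LYP-D3(BJ)/ma-def2-SVP (with p functions on hydrogen). Also, by bond order is meant the Wiberg bond order in the IAO basis.

I follow the path from the reactant end. The atoms to watch are N6, C8 and Cl9. 2% into the stretch of the path in which the bonds change, the electronic energy at B3LYP-D3(BJ)/ma-def2-SVP (with p functions on hydrogen) in a conductor-like polarizable continuum model of acetonitrile stands at 6.5 kcal/mol above the complex of the two partners; N6-C8 is 2.69 Å long (bond order 0.04), C8-Cl9 is 1.91 Å long (0.85).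

I move on to the saddle point. Where does the transition state lie? The transition state comes at 39% of the stretch of the path in which the bonds change. How far have the bond changes come there? Judged by how far the bond changes have come, the transition state is early. How high is it? I get a barrier of 12.8 kcal/mol in electronic energy above the complex of the two partners at B3LYP-D3(BJ)/ma-def2-SVP (with p functions on hydrogen) in a conductor-like polarizable continuum model of acetonitrile. Beside that stands a barrier of 20.7 kcal/mol in electronic energy above the complex of the two partners at ωB97M-V/def2-TZVP//B3LYP-D3(BJ)/ma-def2-SVP (with p functions on hydrogen) in a conductor-like polarizable continuum model of acetonitrile. I go back to N6-C8 and C8-Cl9 at this point. 39% into the stretch of the path in which the bonds change, the electronic energy at B3LYP-D3(BJ)/ma-def2-SVP (with p functions on hydrogen) in a conductor-like polarizable continuum model of acetonitrile stands at 12.8 kcal/mol above the complex of the two partners; N6-C8 is 2.32 Å long (bond order 0.23), C8-Cl9 is 2.35 Å long (0.45). At 39% of that stretch the path is not yet at its end: the energy there lies 36.6 kcal/mol above the minimum at the product end of the path. The path has a reaction energy of -23.8 kcal/mol in electronic energy between the minima at the two ends of the path at B3LYP-D3(BJ)/ma-def2-SVP (with p functions on hydrogen) in a conductor-like polarizable continuum model of acetonitrile.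

Do N6-C8 and C8-Cl9 change together or one after the other? Along the path N6-C8 lags behind C8-Cl9. Along the path the bonds change in one stage. I want that order pinned to places on the path. Where does each bond reach half of its change? C8-Cl9 reaches half of its change at 37% of the stretch of the path in which the bonds change. N6-C8 reaches half of its change at 61% of that stretch. B3LYP-D3(BJ)/ma-def2-SVP puts this step's reaction energy too low: on the same geometries ωB97M-V/def2-TZVP gives -16.3 kcal/mol.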